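`C[Si](C)(C)[N:9]=[N+:4]=[N-:2].CO[C:6]#[CH:5]`

Student: If a paper quotes a barrier for this cycloaddition, how far does that number depend on the level behind it?

Tutor: Start with the ring in which the bonds change. At the saddle point the reacting atoms form a ring of five atoms: N9, N4 and N2 of the azide, C5 and C6 of the alkyne. The azide is `C[Si](C)(C)[N:9]=[N+:4]=[N-:2]`, with the trimethylsilyl group on N9 and the formal negative charge on N2. The alkyne is `CO[C:6]#[CH:5]`, with the methoxy group on C6 and a hydrogen on C5. Two bonds form. N9-C5 is a new bond that joins the silyl-bearing nitrogen to the unsubstituted carbon. N2-C6 is a new bond that joins the terminal nitrogen to the carbon that carries the methoxy group. The drawn product is `CO[c:6]1[n:2][n:4][n:9]([Si](C)(C)C)[cH:5]1`.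

The saddle point and the minima on both sides were optimised once, at B3LYP-D3(BJ)/def2-SVP, and every other level is a single point on those geometries. What does the climb cost at the geometry's own level, and what does each other level make of it? A convention is needed before any energy: the level is B3LYP-D3(BJ)/def2-SVP in the gas phase and the energies are given in electronic energy, unless something else is named; a barrier is counted from the separated molecules.

For the geometry's own level the calculation finds a barrier of 17.6 kcal/mol in electronic energy above the separated molecules at B3LYP-D3(BJ)/def2-SVP in the gas phase. The product side lies at a reaction energy in electronic energy between the separate, relaxed molecules of the two sides at B3LYP-D3(BJ)/def2-SVP in the gas phase that comes to -74.8 kcal/mol.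

Now take the other levels by their names. Here the result is a barrier of 23.3 kcal/mol in electronic energy above the separated molecules at B3LYP/def2-SVP//B3LYP-D3(BJ)/def2-SVP in the gas phase. Set against the starting value, in electronic energy in the gas phase, the change from B3LYP-D3(BJ)/def2-SVP to B3LYP/def2-SVP//B3LYP-D3(BJ)/def2-SVP raises the barrier, counted from the separated molecules, by 5.7 kcal/mol.

Next comes another name with another basis set. On the same geometries it yields a barrier of 21.4 kcal/mol in electronic energy above the separated molecules at PBE0-D3(BJ)/def2-TZVP//B3LYP-D3(BJ)/def2-SVP in the gas phase. As for the difference, in electronic energy in the gas phase, the change from B3LYP-D3(BJ)/def2-SVP to PBE0-D3(BJ)/def2-TZVP//B3LYP-D3(BJ)/def2-SVP raises the barrier, counted from the separated molecules, by 3.8 kcal/mol.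

The remaining name appears with two basis sets. With the basis set of the optimisation we obtain a barrier of 22.1 kcal/mol in electronic energy above the separated molecules at ωB97X-D/def2-SVP//B3LYP-D3(BJ)/def2-SVP in the gas phase. On that comparison, in electronic energy in the gas phase, the change from B3LYP-D3(BJ)/def2-SVP to ωB97X-D/def2-SVP//B3LYP-D3(BJ)/def2-SVP raises the barrier, counted from the separated molecules, by 4.5 kcal/mol. With the other basis set the computed value is a barrier of 26.2 kcal/mol in electronic energy above the separated molecules at ωB97X-D/def2-TZVP//B3LYP-D3(BJ)/def2-SVP in the gas phase. Against the geometry's own level, in electronic energy in the gas phase, the change from B3LYP-D3(BJ)/def2-SVP to ωB97X-D/def2-TZVP//B3LYP-D3(BJ)/def2-SVP raises the barrier, counted from the separated molecules, by 8.6 kcal/mol.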